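Take a look at this step as drawn: `COC(OC)[N+:9]([BH3-:5])=[CH2:7]>>COC(OC)[N:9]([BH2:5])[CH3:7]`. As drawn, from left to right, this step is a hydride shift from boron to carbon in the Lewis adduct of a borane and an imine. The step starts from the Lewis adduct of the borane and the imine, and the B-N bond stays; the saddle point and the path are computed here for that adduct alone, in the gas phase.

Which bonds have to be made and broken? H5-C7 forms and B5-H5 breaks, so H5 passes from B5 to C7. C7-N9, drawn double on the left, drops to a single bond. What do you have on the reactant side? Look at N9: it carries a formal plus charge and has three neighbours, namely B5, the methylene carbon C7 and a carbon bearing two methoxy groups and one hydrogen. B5 carries the formal minus charge and has three hydrogens, H5 among them. And what do you have on the product side? You have a neutral molecule with no formal charges. C7 has three hydrogens, the former H5 among them, which makes it a methyl group on N9. B5 has two hydrogens and N9 as its three neighbours.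

The two levels differ in how the energy is computed, not in the structures: the geometries are those of B3LYP-D3(BJ)/def2-SVP; electronic energies in the gas phase are used throughout; each reaction energy is taken between the reactant and the product, each at its lowest located minimum. The reaction energy of this step is -33.6 kcal/mol at B3LYP-D3(BJ)/def2-SVP, -32.3 kcal/mol at B3LYP-D3(BJ)/def2-TZVP: a shift of +1.3 kcal/mol. Within the class, over 90 counted steps, the median shift is +1.3 kcal/mol, with eight of ten between +0.9 kcal/mol and +1.6 kcal/mol; this step is among those counted and lies inside that span. Given a further step of the class, add 1.3 kcal/mol to the value at B3LYP-D3(BJ)/def2-SVP, and the result estimates that step's reaction energy at B3LYP-D3(BJ)/def2-TZVP, give or take 0.4 kcal/mol, that span's farthest reach from its median; such a margin covers the move from one level to the other and says nothing of the error left at the second. On this step -33.6 kcal/mol plus 1.3 kcal/mol gives -32.3 kcal/mol, which is the value computed at B3LYP-D3(BJ)/def2-TZVP to the tenth.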